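In the reaction `c1cc([C:9]#[N+:4][S-:1])ccc1C1CC1.Br[C:2]#[CH:3]>>Br[c:2]1[s:1][n:4][c:9](-c2ccc(C3CC3)cc2)[cH:3]1`, which bonds change between which labelled atoms, and what does each reacting atom carry? C9 carries a phenyl ring, and that ring bears a cyclopropyl group at its para position; N4 stands next to C9 and carries S1, while C2 carries bromine and C3 carries hydrogen. The step drawn here, read from left to right, is a 1,3-dipolar cycloaddition of a nitrile sulfide to an alkyne. The nitrile sulfide `[S-:1][N+:4]#[C:9]c1ccc(C2CC2)cc1` holds the three-atom unit of C9, N4 and S1: C9-N4 is drawn as a triple bond, N4 has a formal positive charge and S1 a formal negative charge. The other molecule, `[CH:3]#[C:2]Br`, is bromoethyne, and C3-C2 is its triple bond. The two ends of the three-atom unit, C9 and S1, are the atoms that gain new partners, and N4 stays between them with no new bond of its own. Two bonds form. C9-C3 forms between the aryl-bearing carbon of the nitrile sulfide and the hydrogen-bearing carbon of the alkyne. S1-C2 forms between the sulfur and the bromine-bearing carbon. C9-N4 and C3-C2, each drawn triple in the reactants, are ring bonds in the drawn product. The cyclopropyl group and the phenyl ring take part in none of these changes. The product `Br[c:2]1[cH:3][c:9](-c2ccc(C3CC3)cc2)[n:4][s:1]1` holds one new ring, a five-membered isothiazole ring, with three ring atoms from the nitrile sulfide and two from the alkyne, and it is drawn with no formal charges. In that ring C2 bears bromine and is bonded to sulfur, C3 bears hydrogen, and C9 bears the aryl group and is bonded to nitrogen.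

Geometries from B3LYP-D3(BJ)/def2-SVP; on them electronic energies in the gas phase, barriers from the separated molecules. This step's barrier reads 13.8 kcal/mol at M06-2X/def2-TZVP and 12.0 kcal/mol at ωB97M-V/def2-TZVP, a move by -1.8 kcal/mol. Its class, 322 steps computed alike, has a median of -1.8 kcal/mol for that change, with eight of ten from -2.5 kcal/mol to -1.2 kcal/mol: this step lies inside that span. For a next step of this class computed alike: add the class's median to the barrier at M06-2X/def2-TZVP and allow for 0.7 kcal/mol: in eight of ten or more of these steps the sum lay that near the barrier at ωB97M-V/def2-TZVP. For this step too the sum came within the allowance: 12.0 kcal/mol, 0.0 kcal/mol from its barrier at ωB97M-V/def2-TZVP; with nothing added the two barriers lie 1.8 kcal/mol apart; this step is one of the 322 steps counted.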